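Let us start with what the drawing shows, `C=[C:5]([CH:1]=O)/[CH:9]=[C:7](\C)C=O`. C5 carries a terminal methylene group and the formyl carbon C1. C5 is joined to C9, and C9 is doubly bonded to C7. C7 bears a methyl group and a second aldehyde group. In the product, `C=[C:5]=[CH:9][C:7](C)(C=O)[CH:1]=O`, C1 sits on C7, so C7 holds a methyl group and two aldehyde groups, and C5 is the middle carbon of an allene.

The bonds follow from that. C5-C1 breaks. C7-C1 forms. C5-C9 rises to a double bond. C7-C9 drops to a single bond. The reacting atoms C1, C5, C9 and C7 form a ring of four atoms at the transition state.

What would one say from the structures alone? The forecaster reasoned that the migrating carbon would be bound only weakly to both ends at the saddle. It thought that the carbonyl group on C1 could take up some density from the allyl unit, and it thought that the aldehyde on C7 would help at the receiving end. The forecaster judged that the product should lie above the reactant because conjugation would be given up and an allene made, so it expected a high barrier. The forecaster inferred that the saddle should look like the product since the step should cost energy. It pictured the old bond to C1 as changing before the new one would settle. The forecaster expected a smooth run over one saddle with no intermediate.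

Now we walk the path, and we need our conventions on the board. For energies, unless something else is named, an energy here is an electronic energy at B3LYP-D3(BJ)/def2-SVP in the gas phase, and a barrier is counted from the minimum at the reactant end of the path. For the bonds, bond orders are Wiberg bond orders in the IAO basis.

We look at the formyl carbon and its two partners on the climb: at 25% of the stretch of the path in which the bonds change the electronic energy at B3LYP-D3(BJ)/def2-SVP in the gas phase is 27.4 kcal/mol above the minimum at the reactant end of the path, with C7-C1 at 2.60 Å (bond order 0.06), C5-C1 at 1.53 Å (0.93).

Where does the top of the path lie? In the calculation, the transition state comes at 64% of the stretch of the path in which the bonds change. The climb to it appears as a barrier in electronic energy above the minimum at the reactant end of the path at B3LYP-D3(BJ)/def2-SVP in the gas phase that comes to 66.9 kcal/mol. Beside it, the single-point refinement yields a barrier in electronic energy above the minimum at the reactant end of the path at ωB97M-V/def2-TZVP//B3LYP-D3(BJ)/def2-SVP in the gas phase that comes to 69.0 kcal/mol. On the height: the blind forecast of 45.0 kcal/mol for the barrier in electronic energy above the minimum at the reactant end of the path at B3LYP-D3(BJ)/def2-SVP in the gas phase came out 21.9 kcal/mol too low.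

How do the two bonds to C1 stand at that top? There, C5-C1 is further along than C7-C1 at the transition state. The blind forecast that the transition state would be late does not hold: judged by how far the bond changes have come, the transition state is central.

Past the saddle we keep watching the same two distances to C1: at 73% of the stretch of the path in which the bonds change the electronic energy at B3LYP-D3(BJ)/def2-SVP in the gas phase is 61.5 kcal/mol above the minimum at the reactant end of the path, with C7-C1 at 2.03 Å (bond order 0.48), C5-C1 at 2.22 Å (0.20).

As for the halfway marks of the two bonds, C5-C1 reaches half of its change at 56% of the stretch of the path in which the bonds change, and C7-C1 reaches half of its change at 72% of that stretch. Regarding the sequence, the blind forecast that C5-C1 would change before C7-C1 along the path has the numbers leaning for it: they put C5-C1 ahead, though not by enough on every measure for a firm call.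

That leaves the form of the profile, where the forecast that the path would run in one stage holds: the path has a single stage.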